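`C[C:5](C)=[CH:6][CH2:9][O:3][S@@:4](=O)c1ccc(Cl)cc1`

Two methyl groups sit on C5 of the reactant `C[C:5](C)=[CH:6][CH2:9][O:3][S@@:4](=O)c1ccc(Cl)cc1`, and C5 carries no hydrogen; its neighbour C6 bears one hydrogen, and C9, a methylene carbon, bears two and is bonded to O3. The product is `C[C:5](C)([CH:6]=[CH2:9])[S:4](=O)(c1ccc(Cl)cc1)=[O:3]`. As drawn, from left to right, this step is a [2,3] rearrangement of an allyl sulfinate to an allyl sulfone. In the reactant, the allyl unit runs through C5, C6 and C9, with its carbon-carbon double bond between C5 and C6. O3 links C9 to S4, and S4 also carries another oxygen, drawn doubly bonded, and a phenyl ring with chlorine para to sulfur. The sulfur centre of the reactant is drawn with a defined configuration. C5-S4 forms, joining the carbon with the two methyl groups to sulfur. C9-O3 breaks, leaving C9 as a terminal methylene carbon. C6-C9 rises to a double bond, C5-C6 drops to a single bond, and O3-S4 rises to a double bond. In the product, sulfur carries two doubly bonded oxygens, the chlorophenyl ring and C5, and no configuration is drawn at it. On that side C5 is bonded to S4 and C6 besides its methyl groups, and C6 and C9 form a vinyl group. At the saddle point the reacting atoms C5, C6, C9, O3 and S4 form a ring of five atoms. A solvent model enters by single points alone, on the geometries optimised in the gas phase; the level is B3LYP-D3(BJ)/def2-SVP throughout, and the kind of energy is electronic; every barrier is taken from the reactant at its lowest located minimum. This step has a barrier of 27.4 kcal/mol in a conductor-like polarizable continuum model of acetonitrile and one of 28.2 kcal/mol in the SMD (solvation model based on density) continuum model of acetonitrile: the change of model shifts the barrier by +0.8 kcal/mol. In the class as counted, 98 steps, a median shift of +0.5 kcal/mol is found, and a span of +0.3 kcal/mol to +0.9 kcal/mol for eight of ten; this step, itself not counted, lies within that span. When a further step of the class is taken up, its barrier in the conductor-like model of acetonitrile plus 0.5 kcal/mol stands for the one in the SMD model of acetonitrile, plus or minus 0.4 kcal/mol, the span's greatest distance from the median; the margin tells how well the one model's barrier can stand in for the other's, nothing on either model's accuracy; the margin of this class is larger than half of its median shift (0.4 kcal/mol against 0.5 kcal/mol): in eight of ten counted steps the barrier shifts the same way, by +0.3 kcal/mol at one end and +0.9 kcal/mol at the other, so the class gives the direction and not the size. This step's barrier by the rule is 27.4 kcal/mol plus 0.5 kcal/mol, which is 27.9 kcal/mol, while the SMD model of acetonitrile gives 28.2 kcal/mol, so that 0.3 kcal/mol lies between the two, inside the margin; the barrier in the conductor-like model of acetonitrile, left as it is, lies 0.8 kcal/mol from the value computed in the SMD model of acetonitrile.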